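Which bonds change when this nitrone meets this alkyne, and how high is the barrier between the two molecules?

Start with what sits on the reacting atoms. In the nitrone `C/[N+:2]([O-:8])=[CH:5]/c1ccc(F)cc1`, N2 carries a methyl group and the formal positive charge, O8 carries the formal negative charge, and C5 carries one hydrogen and a para-fluorophenyl ring. N2 and C5 are joined by a double bond. In the alkyne `C[C:1]#[CH:7]`, C1 carries a methyl group and C7 carries one hydrogen, with a triple bond between them. The product as drawn is `C[N:2]1[O:8][CH:7]=[C:1](C)[C@H:5]1c1ccc(F)cc1`. The step drawn here, read from left to right, is a 1,3-dipolar cycloaddition of a nitrone to an alkyne.

Now trace the atoms through the step. The two reacting ends of the nitrone are C5 and O8, and the two reacting ends of the alkyne are C1 and C7. The drawing shows how they pair: C5 with C1, the carbon that holds the methyl group, and O8 with C7, the carbon that holds the hydrogen. Two bonds form, C5-C1 and O8-C7. C5-N2 drops to a single bond, and C1-C7 drops to a double bond. At the saddle point the reacting atoms form a ring of five atoms.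

What is new in the product is a five-membered ring, closed through N2, O8, C7, C1 and C5, with no formal charges left. C5 is now a stereocentre bearing its hydrogen and the para-fluorophenyl ring, C1 bears the methyl group, C7 bears its hydrogen, and N2 bears its methyl group.

Counted from the separated molecules; in this class two molecules meet at the saddle point; all at B3LYP-D3(BJ)/def2-SVP, geometries and harmonic frequencies too, as ideal gases at 298.15 K and 1 atm each. From electronic to Gibbs free energy a barrier adds three changes: zero-point energy, thermal enthalpy, and entropy times minus the temperature. In electronic energy 13.5 kcal/mol, in free energy 26.4 kcal/mol: this reaction's correction comes to +12.9 kcal/mol. Two molecules become one unit at the saddle point, so free motion turns into vibration: the entropy term alone comes to +12.3 kcal/mol. In the 201 reactions counted for this class the median correction is +13.1 kcal/mol, four in five from +12.0 kcal/mol to +14.2 kcal/mol; here it lies inside that range. Among these reactions a correction of +13.1 kcal/mol brought the electronic barrier to the one in free energy, within a margin of 1.1 kcal/mol, in at least four cases in five. Here: 13.5 kcal/mol plus 13.1 kcal/mol makes 26.6 kcal/mol, against 26.4 kcal/mol computed: 0.2 kcal/mol apart, inside the margin.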